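The groups on the reacting atoms can be read straight off the drawing: `C[n:3]1[n:9][n:5][c:8](-c2ccccc2C2CCC2)[n:2]1>>C[N-:3][N+:2]#[C:8]c1ccccc1C1CCC1.[N:9]#[N:5]`. As drawn, from left to right, this step is a loss of dinitrogen from a 2,5-disubstituted tetrazole to a nitrile imine. The reactant, `C[n:3]1[n:9][n:5][c:8](-c2ccccc2C2CCC2)[n:2]1`, is a five-membered ring of four nitrogens and one carbon. Going round the ring, N3 is bonded to N9 and to N2, N9 to N5, N5 to C8, and C8 to N2. Two ring atoms carry a substituent. N3 carries a methyl group. C8 carries a phenyl ring, and that phenyl ring has a cyclobutyl group on the carbon right beside the one attached to C8. N9, N5 and N2 carry no substituent. The methyl group and the phenyl ring therefore stand on the two ring atoms that are both bonded to N2, while N9 and N5 make up the other side of the ring. The reactant is drawn with no formal charges.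

Two bonds of the ring break, C8-N5 and N3-N9. These are the two bonds that tie the pair N9 and N5 to the rest of the ring. That pair ends up as dinitrogen, `[N:9]#[N:5]`, where N9-N5 is drawn as a triple bond. The other product, `C[N-:3][N+:2]#[C:8]c1ccccc1C1CCC1`, is an open chain with no ring of tetrazole atoms left in it. C8-N2 is drawn there as a triple bond, N2 bears a formal positive charge, and N3 bears a formal negative charge. N3 and N2 stay bonded to each other. The methyl group, the phenyl ring and the cyclobutyl group appear unchanged on both sides of the arrow.

B3LYP-D3(BJ)/def2-SVP for energies, geometries and harmonic frequencies alike, an ideal gas at 298.15 K and 1 atm; in this class one molecule passes through the saddle point, and barriers count from the reactant at its lowest located minimum. A Gibbs free energy of activation adds to the electronic barrier the changes in zero-point energy, thermal enthalpy and, times minus the temperature, entropy. 42.2 kcal/mol in electronic energy, 37.8 kcal/mol in free energy: a correction of -4.4 kcal/mol. One molecule keeps its translation and nearly all its rotation: the entropy term alone comes to -1.3 kcal/mol. Over 197 counted reactions of the class: a median of -4.7 kcal/mol, -5.0 kcal/mol to -4.1 kcal/mol for four in five; here it lies inside that range. What to try on a further reaction of the class: take off 4.7 kcal/mol, allow a margin of 0.6 kcal/mol; at least four cases in five stayed inside that. For this reaction the median correction gives 37.5 kcal/mol, the computed barrier 37.8 kcal/mol: a gap of 0.3 kcal/mol, inside the margin.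

How often such an estimate holds was counted on some computed cases of the class; for further cases it may hold less often.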